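`CC(=O)[CH:1]=[N+:5]=[N-:3].C[C:9](C)=[S:7]`

How far is the reaction energy of this step corrected when two molecules become one?

The ring of atoms in which the bonds change runs through C1, N5, N3, C9 and S7, and it stands closed on the right of this reaction: `CC(=O)[CH:1]=[N+:5]=[N-:3].C[C:9](C)=[S:7]>>CC(=O)[C@@H:1]1[N:5]=[N:3][C:9](C)(C)[S:7]1`. As drawn, from left to right, this step is a 1,3-dipolar cycloaddition of a diazo compound to a thiocarbonyl group.

The left side holds two molecules. One is the diazo compound `CC(=O)[CH:1]=[N+:5]=[N-:3]`, in which C1 is double-bonded to N5. N5 bears a formal positive charge, and N3, the terminal atom of the chain, bears a formal negative one. C1 carries a hydrogen and an acetyl group. The other molecule is the thiocarbonyl compound `C[C:9](C)=[S:7]`, with S7 double-bonded to C9 and two methyl groups on C9.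

The right side holds one molecule, `CC(=O)[C@@H:1]1[N:5]=[N:3][C:9](C)(C)[S:7]1`, whose ring consists of one sulfur, two nitrogens and two carbons. Two bonds are new there: C1-S7 joins the diazo carbon to the sulfur, and N3-C9 joins the terminal nitrogen to the thiocarbonyl carbon. C1-N5 drops to a single bond, and S7-C9 drops to a single bond. No bond between two atoms is lost outright. The formal charges on N5 and N3 are gone from the drawing. C1 is a stereocentre on the right side, drawn in one configuration.

In this class two molecules become one; for both reaction energies the reactant side's energy is taken off the product side's: a difference between the separate, relaxed molecules of the two sides; energies, geometries and harmonic frequencies alike come from B3LYP-D3(BJ)/def2-SVP, gas phase; 298.15 K, every species an ideal gas at 1 atm. In electronic energy the reaction energy is -21.7 kcal/mol, in free energy -4.1 kcal/mol: this step's correction comes to +17.6 kcal/mol. +15.1 kcal/mol is the entropy term by itself: two freely moving molecules have become one, which trades translation and rotation for vibration; the rest of the correction, +2.5 kcal/mol, is zero-point energy and thermal enthalpy. Across all classes, over 22,021 computed steps in which two molecules become one (none larger than 28 non-hydrogen atoms), the correction has a median of +18.1 kcal/mol, and four in five lie between +16.1 kcal/mol and +19.7 kcal/mol; without a class to go by, the estimate is the electronic reaction energy plus 18.1 kcal/mol, give or take 2.0 kcal/mol. That count is mostly of cycloadditions, though, and a whole class of any kind can lie outside its margin, often at about 15 kcal/mol. In this one class 71 steps are counted: median correction +17.6 kcal/mol, four fifths of them between +16.5 kcal/mol and +18.5 kcal/mol; this step lies inside that range. On a further step of the class the estimate of the reaction energy in free energy is its electronic reaction energy plus 17.6 kcal/mol, give or take 1.1 kcal/mol (how far that range reaches from its median); a margin here is on the correction alone, not on the reaction energy's own accuracy. The coarser rule, worked on this step, gives -3.6 kcal/mol where the calculation has -4.1 kcal/mol: 0.5 kcal/mol apart, inside the coarser rule's margin of 2.0 kcal/mol. With the class's median, -21.7 kcal/mol plus 17.6 kcal/mol, the estimate for this step, -4.1 kcal/mol, meets the computed value to the tenth; on this step the class's rule is the closer of the two.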